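The groups on the reacting atoms can be read straight off `C[C:5](=[CH2:2])[CH-:7][N+:4]#[C:8]c1ccccc1>>C[C:5]1=[CH:7][N:4]=[C:8](c2ccccc2)[CH2:2]1`: a phenyl ring sits on C8, and a methyl group sits on C5, the inner carbon of the alkene, whose outer carbon C2 is a bare methylene. The step drawn here, read from left to right, is a 1,5-electrocyclisation of a C-vinyl nitrile ylide. The reactant `[CH2:2]=[C:5](C)[CH-:7][N+:4]#[C:8]c1ccccc1` is an open chain: C2 is double-bonded to C5, C5 is single-bonded to C7, C7 bears one hydrogen and the formal negative charge, and C7 is attached to N4, which bears the formal positive charge and is triple-bonded to C8. The product `C[C:5]1=[CH:7][N:4]=[C:8](c2ccccc2)[CH2:2]1` is a neutral five-membered ring holding one nitrogen. The new bond is C8-C2, and it closes that ring. C5-C2 drops to a single bond, C7-C5 rises to a double bond, and the triple bond C8-N4 becomes a double bond. C2 is now a saturated ring methylene, and N4 and C7 carry no formal charge. Both barriers start from the reactant at its lowest located minimum; B3LYP-D3(BJ)/def2-SVP, gas phase, is the level of geometries, harmonic frequencies and energies alike; in this class one molecule passes through the saddle point. Zero-point energy is what a molecule's vibrations keep at absolute zero; a barrier takes in its change from starting point to saddle point. For this step the calculation gives 12.8 kcal/mol in electronic energy and 12.4 kcal/mol with zero-point energy: its correction is -0.4 kcal/mol. Counted over 145 of the class's steps, the correction has a median of -0.4 kcal/mol; the middle four fifths reach from -0.6 kcal/mol to -0.2 kcal/mol; the step told here lies inside that range. For a further step of the class: its electronic barrier less 0.4 kcal/mol, margin 0.2 kcal/mol: enough in at least four of five counted steps. Here: 12.8 kcal/mol less 0.4 kcal/mol leaves 12.4 kcal/mol, against 12.4 kcal/mol computed: 0.0 kcal/mol apart, inside the margin.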